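At a glance the structures show an open chain on the left and a ring on the right: `CCO[C:9](/[CH:3]=[N:1]/C)=[N+:6]=[N-:8]>>CCO[c:9]1[cH:3][n:1](C)[n:8][n:6]1`. The forecaster thought of the chain as a run of five atoms from the imine nitrogen N1 through C3 and C9 into the diazo unit N6 and N8. The step drawn here, read from left to right, is a ring closure of an alpha-diazoimine to a 1,2,3-triazole. In the open chain, C9 bears the ethoxy group, C3 and the diazo unit, and N6 is the diazo nitrogen joined to C9, with N8 at the end of the unit. N6 carries the positive formal charge and N8 the negative one. C3 bears one hydrogen and is drawn with a double bond to N1, which bears the methyl group. The ring on the right has five atoms. Of the bonds that change, N1-N8 is the one drawn as new.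

The forecaster reasoned that the lone pair of N1 would attack N8 as the chain closed. It judged that the methyl group stood away from C9, so no isomerization about the carbon-nitrogen double bond should be needed. The forecaster assumed that the closure would need no prior step. A mildly electrophilic N8 should meet a good partner in the lone pair of N1, and that pairing should keep the intrinsic barrier low. The forecaster expected the ethoxy group to damp the electrophilicity of N8, which should add to the barrier without dominating it. A large driving force was expected from building the ring and consuming the diazo function. The forecaster inferred that so strong a closure would have an early transition state. The forecaster pictured the chain merely bending to bring N1 within reach of N8, while the ring electrons would settle afterwards. The forecaster concluded that the N1-N8 distance at the saddle point would stay long and that the barrier would be low.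

The calculation locates a saddle point with a single imaginary frequency of 172i cm-1. The path has a single stage. For the heights along this path, energies are given in electronic energy at ωB97M-V/def2-TZVP//B3LYP-D3(BJ)/def2-SVP in the gas phase, unless something else is named, and a barrier is counted from the minimum at the reactant end of the path. Between the open chain and the ring lies a reaction energy in electronic energy between the minima at the two ends of the path at ωB97M-V/def2-TZVP//B3LYP-D3(BJ)/def2-SVP in the gas phase that comes to -36.2 kcal/mol. The open chain reaches the saddle point over a barrier of 7.8 kcal/mol in electronic energy above the minimum at the reactant end of the path at ωB97M-V/def2-TZVP//B3LYP-D3(BJ)/def2-SVP in the gas phase. The blind forecast of 13.0 kcal/mol for the barrier in electronic energy above the minimum at the reactant end of the path at ωB97M-V/def2-TZVP//B3LYP-D3(BJ)/def2-SVP in the gas phase came out 5.2 kcal/mol too high.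

The geometry of the saddle point comes next, and the optimised structure has an N1-N8 distance of 2.38 Å at the transition state. The forecast of 2.15 Å for N1-N8 came out 0.23 Å too short. The path ends in the ring with an N1-N8 distance of 1.33 Å at the product end of the path.

For the electronic picture of the closure, bond orders are Wiberg bond orders in the IAO basis and charges are IAO charges, at B3LYP-D3(BJ)/def2-SVP. The open chain starts with N1 with a charge of -0.30 e at the reactant end of the path and N8 with a charge of -0.09 e. The saddle point has N1 with a charge of -0.28 e at the transition state and N8 with a charge of -0.05 e. The bond that closes the ring stands at an N1-N8 bond order of 0.27, and N1-N8 has covered 16% of the way to its product bond order. Besides N6-C9, which goes from a double bond to an aromatic ring bond, the remaining bonds of the change appear with a C3-C9 bond order of 1.15, an N1-C3 bond order of 1.74 and an N6-N8 bond order of 2.20. On the look of the saddle point, the blind forecast that the transition state would be early holds: the saddle point is early.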